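Notes on `CC1(C#N)CC[C:4](=[O+:1][O-:5])[CH2:2]C1>>C[C@@]1(C#N)CC[C:4]([O:1][OH:5])=[CH:2]C1`: H2-C2 has to break and H2-O5 has to form. Those are the two bonds drawn as made and broken, and everything else below hangs on them.

Start with the left side of the drawing. The reactant is a six-membered ring with a methyl group and a cyano group on one carbon. Across the ring from that carbon sits C4, double-bonded to O1, and O1 carries O5. O1 has a formal plus charge and O5 a formal minus charge. C2 is the ring neighbour of C4 and holds H2.

On the right side, the former H2 sits on O5 and both formal charges are gone. In the drawing, C2-C4 rises to a double bond and C4-O1 drops to a single bond. The chain O1 to O5 stays in place on C4.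

As drawn, from left to right, this step is a 1,4-shift of a hydrogen from the syn alkyl group of a carbonyl oxide to its end oxygen.

Open points for these notes: how high is the saddle point that carries H2 over to O5? How far does that height move when the same structures go to another level? And where does the step end in energy?

One convention for everything below: the setting, unless another is named: electronic energy, ωB97M-V/def2-TZVP//B3LYP-D3(BJ)/def2-SVP, the gas phase, with a barrier measured from the reactant at its lowest located minimum.

For the transfer of H2, the calculation finds a 14.7 kcal/mol barrier above the reactant at its lowest located minimum, in electronic energy at ωB97M-V/def2-TZVP//B3LYP-D3(BJ)/def2-SVP in the gas phase.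

Now the second point. The structures stay put and only the energy evaluation changes.

One set of structures, the saddle point and the minima on both sides as optimised at B3LYP-D3(BJ)/def2-SVP, gives a barrier in electronic energy above the reactant at its lowest located minimum in the gas phase of 15.1 kcal/mol at B3LYP-D3(BJ)/def2-SVP, 17.8 kcal/mol at B3LYP-D3(BJ)/6-31G(d), 16.8 kcal/mol at B3LYP-D3(BJ)/def2-TZVP, 16.7 kcal/mol at M06-2X/6-31G(d) and 14.7 kcal/mol at ωB97M-V/def2-TZVP.

Each swap also gets its own line against the level of the geometries. Two entries keep the functional and change the basis set.

In electronic energy in the gas phase, the change from B3LYP-D3(BJ)/def2-SVP to B3LYP-D3(BJ)/6-31G(d)//B3LYP-D3(BJ)/def2-SVP raises the barrier, counted from the reactant at its lowest located minimum, by 2.7 kcal/mol.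

In electronic energy in the gas phase, the change from B3LYP-D3(BJ)/def2-SVP to B3LYP-D3(BJ)/def2-TZVP//B3LYP-D3(BJ)/def2-SVP raises the barrier, counted from the reactant at its lowest located minimum, by 1.7 kcal/mol.

The third entry changes the functional as well.

In electronic energy in the gas phase, the change from B3LYP-D3(BJ)/def2-SVP to M06-2X/6-31G(d)//B3LYP-D3(BJ)/def2-SVP raises the barrier, counted from the reactant at its lowest located minimum, by 1.6 kcal/mol.

Last point: the far end of the path, with the former H2 on O5.

The calculation gives a reaction energy of -18.7 kcal/mol between the minima at the two ends of the path, in electronic energy at B3LYP-D3(BJ)/def2-SVP in the gas phase.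

The step has a reaction energy of -21.4 kcal/mol between the minima at the two ends of the path, in electronic energy at ωB97M-V/def2-TZVP//B3LYP-D3(BJ)/def2-SVP in the gas phase.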